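When people quote the barrier of a step, how can one saddle point carry several different numbers?

Let us take a real case and begin with the drawing: `C1CC1[CH2:2][C:5][Cl:7]>>C1CC1/[CH:2]=[CH:5]\[Cl:7]`. On the left, C5 carries the chlorine Cl7 and has one further bond, to C2. Its neighbour C2 carries H2, a second hydrogen and a cyclopropyl group. On the right, C5 carries the former H2 as well as the chlorine, and C2 keeps its cyclopropyl group and its other hydrogen. Reading across the arrow, H2-C5 forms, H2-C2 breaks, and C2-C5 rises to a double bond.

The step drawn here, read from left to right, is a 1,2-shift of hydrogen in a singlet carbene.

Your question now splits into parts, and I will put them plainly before giving any answer. How high is the climb from the reactant to the saddle point? From which point is that climb counted? And when the structures stay as they are and the level of theory changes, what happens to the number?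

Let us fix one convention to start from: energies are given in electronic energy at ωB97M-V/def2-TZVP//B3LYP-D3(BJ)/def2-SVP in the gas phase and a barrier is counted from the reactant at its lowest located minimum, unless something else is named. On that convention, the step has a 6.7 kcal/mol barrier in electronic energy above the reactant at its lowest located minimum at ωB97M-V/def2-TZVP//B3LYP-D3(BJ)/def2-SVP in the gas phase.

Next comes the starting point of the count. Only one molecule stands on the left of the arrow, so there are no two partners to pull apart. The reactant, though, can be taken at its lowest located minimum, as we just did, or at the minimum that lies at the end of this very path. That second zero gives a 6.7 kcal/mol barrier in electronic energy above the minimum at the reactant end of the path at ωB97M-V/def2-TZVP//B3LYP-D3(BJ)/def2-SVP in the gas phase.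

Now turn to the level of theory. One set of structures, the saddle point and the minima on both sides as optimised at B3LYP-D3(BJ)/def2-SVP, gives a barrier in electronic energy above the reactant at its lowest located minimum in the gas phase of 7.0 kcal/mol at B3LYP-D3(BJ)/def2-SVP, 7.3 kcal/mol at B3LYP-D3(BJ)/def2-TZVP, 6.8 kcal/mol at M06-2X/6-31G(d), 5.3 kcal/mol at PBE0-D3(BJ)/def2-TZVP and 6.7 kcal/mol at ωB97M-V/def2-TZVP. Each of these values can be held against the level that produced the geometries, one comparison at a time. Set against B3LYP-D3(BJ)/def2-SVP, B3LYP-D3(BJ)/def2-TZVP//B3LYP-D3(BJ)/def2-SVP moves the barrier, counted from the reactant at its lowest located minimum, by 0.3 kcal/mol: the two values count as about the same; both barriers are in electronic energy in the gas phase. Likewise, set against B3LYP-D3(BJ)/def2-SVP, M06-2X/6-31G(d)//B3LYP-D3(BJ)/def2-SVP moves the barrier, counted from the reactant at its lowest located minimum, by 0.2 kcal/mol: the two values count as about the same; both barriers are in electronic energy in the gas phase. In the third comparison, set against B3LYP-D3(BJ)/def2-SVP, PBE0-D3(BJ)/def2-TZVP//B3LYP-D3(BJ)/def2-SVP lowers the barrier, counted from the reactant at its lowest located minimum, by 1.7 kcal/mol; both barriers are in electronic energy in the gas phase.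

Where does the step lead? The path ends at `Cl/C=C\C1CC1`. The step has a reaction energy that comes to -63.4 kcal/mol in electronic energy between the minima at the two ends of the path at B3LYP-D3(BJ)/def2-SVP in the gas phase. The step has a reaction energy that comes to -60.1 kcal/mol in electronic energy between the minima at the two ends of the path at ωB97M-V/def2-TZVP//B3LYP-D3(BJ)/def2-SVP in the gas phase.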